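What do two kinds of calculation give for the barrier of this step, and what do I allow for on the next step of its kind?

Read the groups on the reacting atoms straight off the drawing: `COC(=O)c1ccc([CH2:1][CH2:2][O:9][CH:3]=[O:6])cc1>>COC(=O)c1ccc([CH:1]=[CH2:2])cc1.[O:9]=[CH:3][OH:6]`. As drawn, from left to right, this step is an ester pyrolysis (syn elimination of an acid from a carboxylic or carbonic ester).

The reactant, `COC(=O)c1ccc([CH2:1][CH2:2][O:9][CH:3]=[O:6])cc1`, is a formate ester on a two-carbon chain. C1 is a methylene carbon joined directly to a benzene ring, and H1 is one of its two hydrogens. That ring also carries a methyl ester group, para to the chain; this group stands away from the reacting atoms and keeps all its bonds. C2 is the other methylene carbon, joined to C1 on one side and to the ester oxygen O9 on the other. O9 links C2 to the formyl carbon C3, which bears one hydrogen and the carbonyl oxygen O6.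

Now the bonds between these named atoms. The H1-C1 bond breaks, and the H1-O6 bond forms. The C2-O9 bond breaks as well. C1-C2 rises to a double bond, O9-C3 rises to a double bond, and C3-O6 drops to a single bond. At the saddle point the reacting atoms C1, C2, O9, C3, O6 and H1 form a ring of six atoms. The products are `C=Cc1ccc(C(=O)OC)cc1`, with a new vinyl group on the benzene ring, and the acid `O=CO`.

Geometries from B3LYP-D3(BJ)/def2-SVP; on them electronic energies in the gas phase, barriers from the reactant at its lowest located minimum. At M06-2X/def2-TZVP this step's barrier is 51.3 kcal/mol, at ωB97M-V/def2-TZVP 49.8 kcal/mol: a move by -1.5 kcal/mol. Among the 151 steps of its class computed alike the median move is -2.5 kcal/mol; between -2.8 kcal/mol and -1.5 kcal/mol lie eight of ten: this step lies at the upper edge of that span. Add the class's median to a barrier at M06-2X/def2-TZVP: in eight of ten or more of these steps the sum lay within 1.0 kcal/mol of the barrier at ωB97M-V/def2-TZVP; on a next step of the class allow for as much. On this step itself 51.3 kcal/mol with the median added gives 48.8 kcal/mol, 1.0 kcal/mol from the 49.8 kcal/mol at ωB97M-V/def2-TZVP: within that allowance; without the median added the miss is 1.5 kcal/mol; this step is itself among the 151 steps counted.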